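In `c1ccc([C:1]2=[C:3](C3CCC3)[C:2](=[O:6])[C:10](=[O:7])[O:9]2)cc1>>[O+:7]#[C-:10].c1ccc([C:1](=[O:9])[C:3](C2CCC2)=[C:2]=[O:6])cc1`, the bonds that have to break are O9-C10 and C10-C2, and no bond has to form. The step drawn here, read from left to right, is a loss of carbon monoxide from a furan-2,3-dione to an alpha-oxoketene.

The reactant, `[O:7]=[C:10]1[O:9][C:1](c2ccccc2)=[C:3](C2CCC2)[C:2]1=[O:6]`, is built on a five-membered ring of four carbons and one oxygen, running C1, C3, C2, C10, O9 and back to C1. C1 and C3 are joined by a double bond within this ring. C1 bears a phenyl group and O9, and C3 bears a cyclobutyl group and C2. Neither of these two substituents holds a bond that changes, and none of the reacting atoms carries a hydrogen. C2 and C10 are adjacent carbonyl carbons: O6 is doubly bonded to C2, and O7 is doubly bonded to C10. C10 has three neighbours, C2, O7 and the ring oxygen O9, and two of its three bonds are the two that break. The drawn reaction gives no sequence for these two breakings.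

When both are broken, the ring is gone and C10 with O7 stands apart as `[C-:10]#[O+:7]`. C10-O7 rises to a triple bond, drawn with a formal negative charge on C10 and a formal positive charge on O7. The other product, `[O:6]=[C:2]=[C:3]([C:1](=[O:9])c1ccccc1)C1CCC1`, is an open chain. In it, O9-C1 rises to a double bond, C3-C1 drops to a single bond, and C2-C3 rises to a double bond. C2 now has two neighbours, C3 and O6, and C2-O6 is drawn double on both sides of the reaction. O9 now has C1 as its one neighbour.

Counted from the reactant at its lowest located minimum; in this class one molecule passes through the saddle point; all at B3LYP-D3(BJ)/def2-SVP, geometries and harmonic frequencies too, as an ideal gas at 298.15 K and 1 atm. The Gibbs free energy of activation is the electronic barrier plus the changes in zero-point energy and thermal enthalpy, plus the entropy term, which is minus the temperature times the change in entropy. 34.2 kcal/mol in electronic energy, 30.2 kcal/mol in free energy: a correction of -4.0 kcal/mol. By itself the entropy term is -1.8 kcal/mol: on one molecule's way to the saddle point, translation and nearly all rotation stay as they were. 313 reactions counted for the class: a median correction of -4.0 kcal/mol, four in five between -4.5 kcal/mol and -3.2 kcal/mol; here it lies inside that range. A margin of 0.8 kcal/mol around the electronic barrier less 4.0 kcal/mol took in at least four in five of these reactions: keep it for a further reaction. Here: 30.2 kcal/mol with the median correction, 30.2 kcal/mol by the calculation: 0.0 kcal/mol apart, inside the margin.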